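Before any number, what actually sits on the reacting atoms? The step as drawn is `CC(C)[C@H:8]([CH:2]=[CH2:1])[N+:5](C)(C)[O-:6]>>CC(C)/[CH:8]=[CH:2]/[CH2:1][O:6][N:5](C)C`. C8 carries an isopropyl group, a hydrogen, the alkene carbon C2 and the nitrogen N5. N5 bears two methyl groups and the oxygen O6, with a formal positive charge on N5 and a formal negative charge on O6. C1 is the methylene end of the alkene. Reading the two sides against each other, C1-O6 forms and C8-N5 breaks, while C1-C2 drops to a single bond and C2-C8 rises to a double bond.

As drawn, from left to right, this step is a [2,3]-Meisenheimer rearrangement of an allylic amine oxide.

What could be said from these structures alone? The forecaster reasoned that the separated charges would be costly to keep. It argued that collapse to a neutral product would be strongly favoured. The forecaster also expected a gain from trading a terminal alkene for an internal trans one. The step should therefore run clearly downhill. For the climb, the forecaster thought the main cost would be loosening the carbon-nitrogen bond before the carbon-oxygen bond was well formed. The compact cyclic arrangement was expected to help.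

How high is the barrier, then, and counted from where? A convention comes first: unless the sentence names something else, read every energy as electronic energy at ωB97M-V/def2-TZVP on geometries from B3LYP-D3(BJ)/def2-SVP in the gas phase and every barrier as measured from the reactant at its lowest located minimum. The calculation gives a 20.1 kcal/mol barrier above the reactant at its lowest located minimum, in electronic energy at ωB97M-V/def2-TZVP//B3LYP-D3(BJ)/def2-SVP in the gas phase. For the climb itself, the blind forecast of 22.0 kcal/mol for the barrier in electronic energy above the reactant at its lowest located minimum at ωB97M-V/def2-TZVP//B3LYP-D3(BJ)/def2-SVP in the gas phase lies 1.9 kcal/mol over the calculated value and counts as a hit.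

From where else can the count begin? The minimum at the reactant end of the path is a starting point of its own, and from it the calculation reaches a 16.0 kcal/mol barrier above the minimum at the reactant end of the path, in electronic energy at ωB97M-V/def2-TZVP//B3LYP-D3(BJ)/def2-SVP in the gas phase.

Is the number tied to the method? On the geometries optimised at B3LYP-D3(BJ)/def2-SVP, the saddle point's and those of the minima on both sides, the barrier in electronic energy above the reactant at its lowest located minimum in the gas phase comes to 10.8 kcal/mol at B3LYP-D3(BJ)/def2-SVP, 11.6 kcal/mol at B3LYP-D3(BJ)/def2-TZVP, 21.3 kcal/mol at M06-2X/def2-TZVP, 16.8 kcal/mol at ωB97X-D/def2-SVP and 20.1 kcal/mol at ωB97M-V/def2-TZVP. Each method can be set against the level of the geometries. Going from B3LYP-D3(BJ)/def2-SVP to B3LYP-D3(BJ)/def2-TZVP//B3LYP-D3(BJ)/def2-SVP, in electronic energy in the gas phase, moves the barrier, counted from the reactant at its lowest located minimum, by 0.8 kcal/mol: the two values count as about the same. Next, going from B3LYP-D3(BJ)/def2-SVP to ωB97X-D/def2-SVP//B3LYP-D3(BJ)/def2-SVP, in electronic energy in the gas phase, raises the barrier, counted from the reactant at its lowest located minimum, by 6.0 kcal/mol. Then, going from B3LYP-D3(BJ)/def2-SVP to M06-2X/def2-TZVP//B3LYP-D3(BJ)/def2-SVP, in electronic energy in the gas phase, raises the barrier, counted from the reactant at its lowest located minimum, by 10.5 kcal/mol.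

What happens once a continuum surrounds the molecule? Two models and two solvents are on hand. Going from the gas phase to a conductor-like polarizable continuum model of acetonitrile at B3LYP-D3(BJ)/def2-SVP, in electronic energy, raises the barrier, counted from the reactant at its lowest located minimum, by 3.0 kcal/mol. Likewise, going from the gas phase to the SMD (solvation model based on density) continuum model of acetonitrile at B3LYP-D3(BJ)/def2-SVP, in electronic energy, raises the barrier, counted from the reactant at its lowest located minimum, by 1.9 kcal/mol. For the second solvent, going from the gas phase to a conductor-like polarizable continuum model of toluene at B3LYP-D3(BJ)/def2-SVP, in electronic energy, raises the barrier, counted from the reactant at its lowest located minimum, by 1.6 kcal/mol. Finally, going from the gas phase to the SMD (solvation model based on density) continuum model of toluene at B3LYP-D3(BJ)/def2-SVP, in electronic energy, moves the barrier, counted from the reactant at its lowest located minimum, by 0.6 kcal/mol: the two values count as about the same.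

Where does the step lead? The step ends with a reaction energy of -14.5 kcal/mol between the reactant and the product, each at its lowest located minimum, in electronic energy at ωB97M-V/def2-TZVP//B3LYP-D3(BJ)/def2-SVP in the gas phase. The blind forecast of -22.0 kcal/mol for the reaction energy in electronic energy between the reactant and the product, each at its lowest located minimum at ωB97M-V/def2-TZVP//B3LYP-D3(BJ)/def2-SVP in the gas phase lies 7.5 kcal/mol under the calculated value. The path's two minima show a reaction energy of -18.6 kcal/mol between the minima at the two ends of the path, in electronic energy at ωB97M-V/def2-TZVP//B3LYP-D3(BJ)/def2-SVP in the gas phase. Those minima also carry a reaction energy of -22.5 kcal/mol between the minima at the two ends of the path, in electronic energy at B3LYP-D3(BJ)/def2-SVP in the gas phase.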